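Draw the two rings and start with what hangs on them. The 2-methoxyphenyl member is `COc1ccccc1[C:4]1=[C:6](C)[CH2:5][S@:7](=O)[O:8][CH2:1]1` and the pentafluorophenyl member is `C[C:6]1=[C:4](c2c(F)c(F)c(F)c(F)c2F)[CH2:1][O:8][S@:7](=O)[CH2:5]1`. Each is a six-membered ring with a sulfur and an oxygen side by side and a second oxygen double-bonded to the sulfur. Going round the ring, C1 is a methylene carrying O8, and O8 is bonded to S7. S7 is bonded to C5, a second methylene, and C5 is bonded to C6, which bears a methyl group. C6 is double-bonded to C4, and C4 is bonded back to C1. The aryl group sits on C4, and that group is the one thing that differs between the two.

The reaction as drawn for the 2-methoxyphenyl member is `COc1ccccc1[C:4]1=[C:6](C)[CH2:5][S@:7](=O)[O:8][CH2:1]1>>COc1ccccc1[C:4]([C:6](C)=[CH2:5])=[CH2:1].O=[S:7]=[O:8]`, and for the pentafluorophenyl member it is `C[C:6]1=[C:4](c2c(F)c(F)c(F)c(F)c2F)[CH2:1][O:8][S@:7](=O)[CH2:5]1>>C[C:6]([C:4](c1c(F)c(F)c(F)c(F)c1F)=[CH2:1])=[CH2:5].O=[S:7]=[O:8]`. Two bonds break, C5-S7 and C1-O8, and sulfur dioxide leaves. In the drawn products C5-C6 rises to a double bond, C4-C1 rises to a double bond, S7-O8 rises to a double bond and C6-C4 drops to a single bond. What stays behind is a diene with the aryl group still on C4. C4 belongs to neither breaking bond; it stands next to C1, one end of C1-O8.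

The forecaster reasoned that charge would drift from the hydrocarbon part toward the departing sulfur and oxygen. It thought this would leave some positive character on the allylic unit around C4. The forecaster expected the 2-methoxyphenyl ring to feed density through to C4 and so to support that shift. The five fluorines of the pentafluorophenyl ring should do the opposite and leave a poor donor on C4. The forecaster expected the 2-methoxyphenyl member to have the lower barrier and guessed a size for the gap.

Energies are given in electronic energy at ωB97M-V/def2-TZVP//B3LYP-D3(BJ)/def2-SVP in the gas phase, unless something else is named, and a barrier is counted from the reactant at its lowest located minimum. The blind forecast that the 2-methoxyphenyl member would have the lower barrier holds: the barrier in electronic energy above the reactant at its lowest located minimum at ωB97M-V/def2-TZVP//B3LYP-D3(BJ)/def2-SVP in the gas phase for the pentafluorophenyl member, 24.9 kcal/mol, is higher than that for the 2-methoxyphenyl member, 23.7 kcal/mol. As for the size of the gap, the blind forecast of 1.5 kcal/mol for the gap by which the 2-methoxyphenyl member would lie below the other, both barriers taken in electronic energy above the reactant at its lowest located minimum at ωB97M-V/def2-TZVP//B3LYP-D3(BJ)/def2-SVP in the gas phase, came out 0.3 kcal/mol too large, which counts as a hit. With the 2-methoxyphenyl group on C4 in place of the pentafluorophenyl group, the barrier in electronic energy above the reactant at its lowest located minimum at ωB97M-V/def2-TZVP//B3LYP-D3(BJ)/def2-SVP in the gas phase of the 2-methoxyphenyl member lies 1.2 kcal/mol below that of the pentafluorophenyl member.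

Now take the transition states one bond at a time, the way you would check a drawing at the bench. The group stands on C4, next to C1. The bond to ask about next is C1-O8. C1-O8 at the transition state of the 2-methoxyphenyl member, 2.02 Å, is longer than that bond at the transition state of the pentafluorophenyl member, 1.95 Å. C5 is joined to C4 through C6, and C5-S7 is the other bond to look at. C5-S7 at the transition state of the pentafluorophenyl member, 2.27 Å, is longer than that bond at the transition state of the 2-methoxyphenyl member, 2.21 Å.

Lengths are one measure and bond orders another. The bond orders are of Wiberg's kind, in the IAO basis, at B3LYP-D3(BJ)/def2-SVP. Measured that way, the two members are about the same in the share of its change in bond order that C5-S7 has made and the share of its change in bond order that C1-O8 has made, all at the transition state. Along the path, the transition state is central in both members.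

Then the far end of the step, with diene and sulfur dioxide apart. There, the reaction energy in electronic energy between the separate, relaxed molecules of the two sides at ωB97M-V/def2-TZVP//B3LYP-D3(BJ)/def2-SVP in the gas phase for the pentafluorophenyl member, 10.6 kcal/mol, is lower than that for the 2-methoxyphenyl member, 11.7 kcal/mol. Beside the barriers above stands a second pair: the barrier in electronic energy above the reactant at its lowest located minimum at B3LYP-D3(BJ)/def2-SVP in the gas phase for the pentafluorophenyl member, 20.5 kcal/mol, is higher than that for the 2-methoxyphenyl member, 18.8 kcal/mol.

Which way do the barrier and the C1-O8 distance at the transition state go in this pair?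

In this pair the lower barrier in electronic energy above the reactant at its lowest located minimum at ωB97M-V/def2-TZVP//B3LYP-D3(BJ)/def2-SVP in the gas phase goes with the longer C1-O8 distance at the transition state.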